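`Br[C:6]#[N+:5][O-:9].CC(=O)[C:8]1=[CH:3]C(=O)C=CC1=O`
`Br[C:6]#[N+:5][O-:9].CC(=O)C1=CC(=O)[CH:1]=[CH:10]C1=O`

Five atoms make up the ring in which the bonds change: the chain C6, N5, O9 of `Br[C:6]#[N+:5][O-:9]` and two neighbouring carbons of `CC(=O)[C:8]1=[CH:3]C(=O)C=CC1=O`. One end of the chain is C6, which carries the bromine. The other end is O9, which carries the formal negative charge, and N5 between them carries the formal positive charge.

Which two carbons can close that ring? The second molecule has a ring with two carbonyl groups and two carbon-carbon double bonds. In one double bond, C3-C8, the acetyl group stands on C8 and a hydrogen on C3. In the other, C1-C10, each carbon carries a hydrogen. C1 is joined to the carbonyl carbon that is bound to C3, and C10 to the carbonyl carbon that is bound to C8.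

Each double bond can take the chain two ways round, and that makes four paths. On path 2, C6-C3 forms and O9-C8 forms, as in `Br[C:6]#[N+:5][O-:9].CC(=O)[C:8]1=[CH:3]C(=O)C=CC1=O>>CC(=O)[C@:8]12C(=O)C=CC(=O)[C@H:3]1[C:6](Br)=[N:5][O:9]2`. On path 3, C6-C1 forms and O9-C10 forms, as in `Br[C:6]#[N+:5][O-:9].CC(=O)C1=CC(=O)[CH:1]=[CH:10]C1=O>>CC(=O)C1=CC(=O)[C@@H:1]2[C:6](Br)=[N:5][O:9][C@@H:10]2C1=O`. Path 1 uses the same double bond as path 2 with the ends of the chain exchanged: C6-C8 forms and O9-C3 forms, giving `CC(=O)[C@@:8]12C(=O)C=CC(=O)[C@@H:3]1[O:9][N:5]=[C:6]2Br`. Path 4 does the same with the double bond of path 3: C6-C10 forms and O9-C1 forms, giving `CC(=O)C1=CC(=O)[C@@H:1]2[O:9][N:5]=[C:6](Br)[C@@H:10]2C1=O`. On path 2 and path 1, C3-C8 drops to a single bond. On path 3 and path 4, C1-C10 drops to a single bond. On all four paths, C6-N5 drops from a triple to a double bond.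

Four paths from one pair of molecules leave three things open. How far have the new bonds come at each transition state? How high is each barrier? Which path has the lowest barrier, and by how much?

Start with the new bonds, one path at a time. Here by bond order is meant the Wiberg bond order in the IAO basis, at B3LYP-D3(BJ)/def2-SVP. C6-C3 stands at 30% of its change in bond order at the transition state of path 2, and O9-C8 stands at 18% of its change in bond order. The two forming bonds have made 24% of their change in bond order on average.

The other double bond comes next, with C6 meeting C1. C6-C1 stands at 29% of its change in bond order at the transition state of path 3, and O9-C10 stands at 23% of its change in bond order. The two forming bonds have made 26% of their change in bond order on average.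

Now back to the acetyl-bearing double bond, with C6 meeting C8. C6-C8 stands at 26% of its change in bond order at the transition state of path 1, and O9-C3 stands at 28% of its change in bond order. The two forming bonds have made 27% of their change in bond order on average.

The fourth combination has C6 meeting C10. C6-C10 stands at 29% of its change in bond order at the transition state of path 4, and O9-C1 stands at 23% of its change in bond order. The two forming bonds have made 26% of their change in bond order on average.

How high does each transition state stand? What follows is electronic energy at ωB97M-V/def2-TZVP on geometries from B3LYP-D3(BJ)/def2-SVP in the gas phase wherever nothing else is named, with each barrier counted from the separated molecules. In the calculation, path 2 has a 3.3 kcal/mol barrier in electronic energy above the separated molecules at ωB97M-V/def2-TZVP//B3LYP-D3(BJ)/def2-SVP in the gas phase on path 2. Path 3 shows a 6.2 kcal/mol barrier in electronic energy above the separated molecules at ωB97M-V/def2-TZVP//B3LYP-D3(BJ)/def2-SVP in the gas phase on path 3. Path 1 has a 5.6 kcal/mol barrier in electronic energy above the separated molecules at ωB97M-V/def2-TZVP//B3LYP-D3(BJ)/def2-SVP in the gas phase on path 1. Path 4 shows a 6.8 kcal/mol barrier in electronic energy above the separated molecules at ωB97M-V/def2-TZVP//B3LYP-D3(BJ)/def2-SVP in the gas phase on path 4. Across the four, the computed barriers span a range of 3.5 kcal/mol between the lowest and the highest value of the barrier in electronic energy above the separated molecules at ωB97M-V/def2-TZVP//B3LYP-D3(BJ)/def2-SVP in the gas phase in the series.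

How do these barriers compare? Of the four, the lowest barrier in electronic energy above the separated molecules at ωB97M-V/def2-TZVP//B3LYP-D3(BJ)/def2-SVP in the gas phase in the series is 3.3 kcal/mol, on path 2. Set beside its partner on the same double bond, going from path 2 to path 1 raises the barrier in electronic energy above the separated molecules at ωB97M-V/def2-TZVP//B3LYP-D3(BJ)/def2-SVP in the gas phase by 2.3 kcal/mol, from 3.3 kcal/mol to 5.6 kcal/mol. Path 2 is favoured over path 1, of the paths computed. The two paths on the other double bond enter the same comparison: going from path 2 to path 3 raises the barrier in electronic energy above the separated molecules at ωB97M-V/def2-TZVP//B3LYP-D3(BJ)/def2-SVP in the gas phase by 2.9 kcal/mol, from 3.3 kcal/mol to 6.2 kcal/mol. Going from path 2 to path 4 raises the barrier in electronic energy above the separated molecules at ωB97M-V/def2-TZVP//B3LYP-D3(BJ)/def2-SVP in the gas phase by 3.5 kcal/mol, from 3.3 kcal/mol to 6.8 kcal/mol. The barrier in electronic energy above the separated molecules at ωB97M-V/def2-TZVP//B3LYP-D3(BJ)/def2-SVP in the gas phase on path 3, 6.2 kcal/mol, and that on path 4, 6.8 kcal/mol, are about the same.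

Do the transition states differ in how evenly the two new bonds grow? In rising order of the synchronicity at the transition state: path 2, 0.75; path 3, 0.89, and path 4, 0.89, about the same; path 1, 0.96. For the pair on path 1, O9-C3 and C6-C8 are about equally far along at the transition state of path 1.

Where along the way do the transition states stand? The transition state is early in all four paths.

Now the products. Path 2 comes to a reaction energy of -50.8 kcal/mol in electronic energy between the separate, relaxed molecules of the two sides at ωB97M-V/def2-TZVP//B3LYP-D3(BJ)/def2-SVP in the gas phase on path 2. Path 3 comes to a reaction energy of -48.6 kcal/mol in electronic energy between the separate, relaxed molecules of the two sides at ωB97M-V/def2-TZVP//B3LYP-D3(BJ)/def2-SVP in the gas phase on path 3. Path 1 comes to a reaction energy of -47.3 kcal/mol in electronic energy between the separate, relaxed molecules of the two sides at ωB97M-V/def2-TZVP//B3LYP-D3(BJ)/def2-SVP in the gas phase on path 1. Path 4 comes to a reaction energy of -48.2 kcal/mol in electronic energy between the separate, relaxed molecules of the two sides at ωB97M-V/def2-TZVP//B3LYP-D3(BJ)/def2-SVP in the gas phase on path 4.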